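How much does the barrier of this step depend on the kind of calculation, and what do I allow for on a next step of its class?

Look at what sits on the reacting atoms in the drawing: `C[S@:3](=[O:4])[CH2:9][CH2:8]C1CC1>>C[S:3][OH:4].C1CC1[CH:8]=[CH2:9]`. The step drawn here, read from left to right, is a sulfoxide syn elimination. The reactant `C[S@:3](=[O:4])[CH2:9][CH2:8]C1CC1` is a sulfoxide, and S3 is a stereocentre as drawn. S3 carries three groups: a methyl group, the oxygen O4 on a double bond, and the methylene carbon C9. C9 has two hydrogens and links S3 to C8. C8 is a methylene carbon too; one of its two hydrogens is named H8, and its other carbon neighbour is a cyclopropyl group. That group is a ring of three carbons, and none of its bonds changes in this step. Counted from S3, C9 is the carbon next to sulfur and C8 the one beyond it, which puts H8 on the second carbon of the chain. The atoms that take part run in one line of bonds: O4, S3, C9, C8, H8, with the oxygen at one end and the hydrogen at the other.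

Now the changes. The H8-C8 bond breaks and the H8-O4 bond forms, which carries H8 across to the oxygen. The C9-S3 bond breaks as well, S3-O4 drops to a single bond, and C8-C9 rises to a double bond. Two molecules come out. In `C[S:3][OH:4]` the sulfur bears the methyl group and O4, and O4 now bears the former H8. In `[CH2:9]=[CH:8]C1CC1` the cyclopropyl group stands on the new double bond, with C9 as its bare methylene end.

The geometries come from B3LYP-D3(BJ)/def2-SVP; the barriers, electronic energies in the gas phase, count from the reactant at its lowest located minimum. +0.4 kcal/mol: by so much this step's barrier moves from B3LYP/def2-SVP, 24.4 kcal/mol, to B3LYP-D3(BJ)/def2-SVP, 24.8 kcal/mol. Of its class 48 steps are computed alike: for them that move has a median of +0.7 kcal/mol, and eight of ten lie between -0.3 kcal/mol and +1.4 kcal/mol: this step lies inside that span. Add the class's median to a barrier at B3LYP/def2-SVP: in eight of ten or more of these steps the sum lay within 1.0 kcal/mol of the barrier at B3LYP-D3(BJ)/def2-SVP; on a next step of the class allow for as much. This step's own sum, 25.1 kcal/mol, misses its barrier at B3LYP-D3(BJ)/def2-SVP by 0.3 kcal/mol: within the allowance; taken as it is, the barrier at B3LYP/def2-SVP misses that at B3LYP-D3(BJ)/def2-SVP by 0.4 kcal/mol; this step is itself among the 48 steps counted. B3LYP-D3(BJ)/def2-SVP puts this step's barrier too low: on the same geometries ωB97M-V/def2-TZVP gives 37.9 kcal/mol.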